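Before any number, what do the drawn structures say? The reactant `C[C:9]1=[C:3](N)[NH:8][CH2:2][CH:4]1C` is a ring of five atoms: C9, C3, N8, C2 and C4. C9 carries a methyl group and is drawn with a double bond to C3. C3 carries an amino group and is bonded to the ring nitrogen N8, which holds one hydrogen. C2 is a methylene carbon between N8 and C4, and C4 carries a methyl group and one hydrogen.

The product `C/[C:9](=[C:3](\N)[NH+:8]=[CH2:2])[CH-:4]C` is an open chain. C4-C2 breaks, and with it the ring opens. In the drawing N8 now bears a formal positive charge and C4 a formal negative one, and C2-N8 rises to a double bond. C2 ends as a terminal methylene group on nitrogen. At the saddle point the reacting atoms form a ring of five atoms.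

What has to be fixed before an energy means anything? The convention comes now: unless something else is named, an energy here is an electronic energy at B3LYP-D3(BJ)/def2-SVP in the gas phase, and a barrier is counted from the minimum at the reactant end of the path. The saddle point and the minima on both sides were optimised at B3LYP-D3(BJ)/def2-SVP, and every other level is a single point on those geometries.

How high is the climb when one carbon-carbon bond is given up and two formal charges appear? For the geometry's own level the calculation gives a barrier of 53.0 kcal/mol in electronic energy above the minimum at the reactant end of the path at B3LYP-D3(BJ)/def2-SVP in the gas phase. What does the same functional give when its dispersion term is left off? The calculation gives a barrier of 53.1 kcal/mol in electronic energy above the minimum at the reactant end of the path at B3LYP/def2-SVP//B3LYP-D3(BJ)/def2-SVP in the gas phase. And a different functional with another basis set? There the calculation gives a barrier of 58.1 kcal/mol in electronic energy above the minimum at the reactant end of the path at M06-2X/def2-TZVP//B3LYP-D3(BJ)/def2-SVP in the gas phase. The third single point yields a barrier of 60.2 kcal/mol in electronic energy above the minimum at the reactant end of the path at ωB97M-V/def2-TZVP//B3LYP-D3(BJ)/def2-SVP in the gas phase.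

Where does the open chain lie against the ring? In the same order of levels, the calculation gives a reaction energy of 42.4 kcal/mol in electronic energy between the minima at the two ends of the path at B3LYP-D3(BJ)/def2-SVP in the gas phase. Next comes a reaction energy of 42.0 kcal/mol in electronic energy between the minima at the two ends of the path at B3LYP/def2-SVP//B3LYP-D3(BJ)/def2-SVP in the gas phase. Then the calculation gives a reaction energy of 48.3 kcal/mol in electronic energy between the minima at the two ends of the path at M06-2X/def2-TZVP//B3LYP-D3(BJ)/def2-SVP in the gas phase, and finally a reaction energy of 51.7 kcal/mol in electronic energy between the minima at the two ends of the path at ωB97M-V/def2-TZVP//B3LYP-D3(BJ)/def2-SVP in the gas phase.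

How much does the barrier move against the geometry's own level? According to the calculation, going from B3LYP-D3(BJ)/def2-SVP to B3LYP/def2-SVP//B3LYP-D3(BJ)/def2-SVP, in electronic energy in the gas phase, moves the barrier, counted from the minimum at the reactant end of the path, by 0.1 kcal/mol, which counts as about the same. By the same reckoning, going from B3LYP-D3(BJ)/def2-SVP to M06-2X/def2-TZVP//B3LYP-D3(BJ)/def2-SVP, in electronic energy in the gas phase, raises the barrier, counted from the minimum at the reactant end of the path, by 5.0 kcal/mol. Lastly, going from B3LYP-D3(BJ)/def2-SVP to ωB97M-V/def2-TZVP//B3LYP-D3(BJ)/def2-SVP, in electronic energy in the gas phase, raises the barrier, counted from the minimum at the reactant end of the path, by 7.2 kcal/mol.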